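Bonds to be made and broken come first: in `C[C:4](=O)[C@@:5]1(C)[CH:9]=[CH:2][C:1](c2ccc(C#N)cc2)=[CH:6]1>>C[C:4](=O)[C@@H:9]1[C:5](C)=[CH:6][C:1](c2ccc(C#N)cc2)=[CH:2]1`, C4-C9 forms and C4-C5 breaks. The step drawn here, read from left to right, is a [1,5]-sigmatropic shift of an acyl group around a cyclopentadiene ring. The reactant `C[C:4](=O)[C@@:5]1(C)[CH:9]=[CH:2][C:1](c2ccc(C#N)cc2)=[CH:6]1` has a five-membered carbon ring made up of C5, C9, C2, C1 and C6, with double bonds between C9 and C2 and between C1 and C6. C5 is the one saturated ring carbon. It carries a methyl group and an acetyl group, and its two ring neighbours are C9 and C6; with four different substituents, it is a stereocentre as drawn. C4 is the carbonyl carbon of the acetyl group, and it bears a methyl group and the carbonyl oxygen on both sides of the reaction. C9, C2 and C6 each carry one hydrogen. C1 lies between C2 and C6 and carries a phenyl ring with a cyano group para to the point of attachment. The acetyl group migrates between two adjacent ring carbons, C5 and C9, which stay joined by a single bond in both structures. Around the ring, C9-C2 drops to a single bond, C1-C6 drops to a single bond, C5-C6 rises to a double bond and C2-C1 rises to a double bond. The product `C[C:4](=O)[C@H:9]1[CH:2]=[C:1](c2ccc(C#N)cc2)[CH:6]=[C:5]1C` is a new cyclopentadiene: C9 is now the saturated ring carbon and a stereocentre, bearing the acetyl group and one hydrogen, while the methyl group is the one substituent on C5. Geometries from B3LYP-D3(BJ)/def2-SVP; on them electronic energies in the gas phase, barriers from the reactant at its lowest located minimum. This step's barrier is 25.1 kcal/mol at B3LYP/def2-SVP and 25.7 kcal/mol at B3LYP-D3(BJ)/def2-SVP: it moves by +0.6 kcal/mol. Eight of ten of the 136 steps of its class computed alike show a move between -0.3 kcal/mol and +1.2 kcal/mol, with a median of +0.4 kcal/mol: this step lies inside that span. The class's median move, +0.4 kcal/mol, is small: what counts on a next step of this class computed alike is the allowance: the barrier at B3LYP/def2-SVP with the median added came within 0.8 kcal/mol of the barrier at B3LYP-D3(BJ)/def2-SVP in eight of ten or more of these steps. For this step the sum is 25.5 kcal/mol and the barrier at B3LYP-D3(BJ)/def2-SVP 25.7 kcal/mol: 0.2 kcal/mol apart, within the allowance; with nothing added the two barriers lie 0.6 kcal/mol apart; this step is one of the 136 steps counted.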